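What sits on the reacting atoms? The reaction as drawn is `[H]/[N:8]=[CH:9]/[N:3](O)[CH2:5]C>>C[CH2:5][NH:8]/[CH:9]=[N:3]/O`. In the reactant, N3 carries a hydroxyl group and an ethyl group, and a single bond joins it to C9. C5 is the methylene carbon of that ethyl group, so it bears two hydrogens and the methyl end of the chain. C9 bears one hydrogen and a double bond to N8, and N8 carries one hydrogen of its own. Neither structure holds a ring, and neither carries a formal charge.

The class of this step gathers steps that start from one molecule, drawn from two public data sets and recomputed alike, in each of which, as here, a carbon-nitrogen bond forms, a carbon-nitrogen bond breaks, a carbon-nitrogen single bond becomes a double bond and a carbon-nitrogen double bond becomes a single bond. Of a structure only the changing bonds, and which of them have an atom in common, decide on membership; 9 non-hydrogen atoms is the largest member's size.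

Which bonds change between these atoms? The ethyl group leaves N3 and ends up on N8: C5-N3 breaks, and C5-N8 forms as a new bond. In the same step, N3-C9 rises to a double bond and C9-N8 drops to a single bond.

What shape do the reacting atoms take at the saddle point? N3 and N8 both stand on C9, and C5 is the carbon that passes from one nitrogen to the other. C5, N3, C9 and N8 form a ring of four atoms there.

What is new in the product? In `C[CH2:5][NH:8]/[CH:9]=[N:3]/O`, N8 bears the ethyl group and one hydrogen, while N3 bears the hydroxyl group and a double bond to C9.

On geometries from B3LYP-D3(BJ)/def2-SVP throughout: electronic energies in the gas phase, with barriers from the minimum at the reactant end of the path.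

At B3LYP/def2-SVP this step's barrier is 69.8 kcal/mol, at B3LYP-D3(BJ)/def2-SVP 69.5 kcal/mol: a move by -0.3 kcal/mol.

In its class, 83 steps computed alike, the same change comes to 0.0 kcal/mol in the median and to between -0.8 kcal/mol and +0.7 kcal/mol in eight of ten: this step lies inside that span.

In the median the class hardly moves, by 0.0 kcal/mol: what matters is the allowance; for a next step computed alike expect the barrier at B3LYP-D3(BJ)/def2-SVP within 0.8 kcal/mol of its barrier at B3LYP/def2-SVP plus the class's median: of the steps counted, eight of ten or more bear that out.

Left as it stands, this step's 69.8 kcal/mol at B3LYP/def2-SVP lies 0.3 kcal/mol from its barrier at B3LYP-D3(BJ)/def2-SVP; the class's median added gives a sum of 69.8 kcal/mol, 0.3 kcal/mol away: within the allowance.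

This step is one of the 83 steps counted.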